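This case is best discussed from the position of someone who holds the drawn structures and nothing else. Such structures show which atoms are joined and where the formal charges stand; they show no energy, no distance at a saddle point and no orbital. The forecaster judged this step from the structures, the bonds that change, the level and the medium, and it reasoned without any number of the calculation. Written with labels on the reacting atoms, the reaction is `C/[N+:9]([CH2-:1])=[CH:7]\[C:5](C)=O.CS[C:4]#[C:2]C>>CS[C:4]1=[C:2](C)[CH2:1][N:9](C)[C@@H:7]1[C:5](C)=O`.

The step drawn here, read from left to right, is a 1,3-dipolar cycloaddition of an azomethine ylide to an alkyne. Partner A is `[CH2-:1]/[N+:9](C)=[CH:7]/[C:5](C)=O`, which bears C1, C5, C7 and N9, and partner B is `C[C:2]#[C:4]SC`, which bears C2 and C4.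

The drawing of partner A puts a formal positive charge on N9, which also carries a methyl group and a double bond to C7. C1 is a methylene end with a formal negative charge. C7 bears a hydrogen and an acetyl group, whose carbonyl carbon is C5. In partner B a triple bond joins C4, which bears the methylthio group, to C2, which bears a methyl group. Two bonds form, C7-C4 and C1-C2. The drawn product holds a five-membered ring. What was the triple bond C4-C2 stands in the product as a double bond, and what was the double bond C7-N9 stands as a single bond.

The forecaster reasoned that partner A would act as the electron-rich partner. It expected the highest occupied orbital of partner A to have its largest lobe on the unsubstituted end, C1, probably wrongly, since in such an ylide that lobe more likely lies on the acetyl-bearing C7. It also expected the sulfur lone pair at C4 to push the empty-orbital coefficient onto the remote carbon C2, but this was a mistake, since such a donor instead gives C2 the larger coefficient in the highest occupied orbital. The forecaster thought the acetyl group would draw negative charge into itself at the C7 end. The forecaster concluded that C1-C2 should be the shorter forming bond at the transition state. The forecaster argued that C7-C4 would stay the longer of the two, since it would join the acetyl-bearing carbon to the sulfur-bearing carbon. It then guessed a length for each. The forecaster judged the dipole reactive and the alkyne unactivated, and it reasoned that the cost of combining two molecules would come on top of the electronic barrier. It guessed a value for the free-energy barrier on those terms. The forecaster concluded that both bonds would still be long and partner A little perturbed at the saddle point, so the transition state should be early.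

Now the calculation, where unless something else is named, an energy here is a free energy (harmonic, 1 atm) at ωB97M-V/def2-TZVP on geometries from B3LYP-D3(BJ)/def2-SVP in the gas phase and a barrier is counted from the separated molecules. The optimised transition state has a single imaginary frequency of 324i cm-1. How high does it stand? The climb comes out as a 21.0 kcal/mol barrier in free energy (harmonic, 1 atm) above the separated molecules at ωB97M-V/def2-TZVP//B3LYP-D3(BJ)/def2-SVP in the gas phase. The blind forecast of 22.0 kcal/mol for the barrier in free energy (harmonic, 1 atm) above the separated molecules at ωB97M-V/def2-TZVP//B3LYP-D3(BJ)/def2-SVP in the gas phase proved 1.0 kcal/mol too high, which counts as a hit.

The path ends at the product, with a -58.8 kcal/mol reaction energy in free energy (harmonic, 1 atm) between the separate, relaxed molecules of the two sides at ωB97M-V/def2-TZVP//B3LYP-D3(BJ)/def2-SVP in the gas phase. On the cost of deformation at the saddle point, the electronic distortion energy of partner B at B3LYP-D3(BJ)/def2-SVP in the gas phase, 11.1 kcal/mol, is larger than that of partner A, 7.2 kcal/mol. Opposite these costs stands an electronic interaction energy of -16.9 kcal/mol between the two distorted partners at the transition state at B3LYP-D3(BJ)/def2-SVP in the gas phase. Among the frontier orbitals of the two partners, the gap from the HOMO of partner B to the LUMO of partner A at B3LYP-D3(BJ)/def2-SVP, 4.3 eV, is smaller than the gap from the HOMO of partner A to the LUMO of partner B at B3LYP-D3(BJ)/def2-SVP, 5.4 eV.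

How long are the forming bonds at the saddle point? The new bond at C1 appears as C1-C2 measuring 2.27 Å at the transition state. The forecast of 2.20 Å for C1-C2 proved 0.07 Å too short, which counts as a hit. The new bond at C7 appears as C7-C4 measuring 2.67 Å. The forecast of 2.52 Å for C7-C4 proved 0.15 Å too short, which counts as a hit. In the product ring the calculation arrives at C1-C2 measuring 1.51 Å at the product end of the path and C7-C4 measuring 1.52 Å.

The remaining question is how far the electrons have moved by the saddle point. Charges are IAO charges and bond orders are Wiberg bond orders in the IAO basis, at B3LYP-D3(BJ)/def2-SVP. Between the partners, partner A has given up 0.06 e of charge at the transition state, and partner B has taken up 0.06 e of charge at the transition state. Within the reacting framework the computed structure has C4-C2 with a bond order of 2.45 at the transition state, C7-C5 with a bond order of 1.18 and C1-N9 with a bond order of 1.38. The two new bonds stand at C1-C2 with a bond order of 0.28 and C7-C4 with a bond order of 0.17. Along the path the bonds change in one stage, and along the path C1-C2 changes before C7-C4. The two forming bonds have made 23% of their change in bond order on average at the transition state. The blind forecast that the transition state would be early holds: this is an early transition state.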